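The reactant `C[CH:1](C)[C:6]1([Se@@:5](C)=[O:7])CCC1` is a cyclobutane in which the ring carbon C6 bears two substituents: a selenoxide group through Se5 and an isopropyl group through C1. Besides C6, Se5 carries a methyl group and the doubly bonded oxygen O7, while C1 carries two methyl groups and the hydrogen H1. The remaining two bonds of C6 go to the ring methylene groups that complete the four-membered ring. The bonded chain O7, Se5, C6, C1, H1 connects the oxygen to that hydrogen. The reaction as drawn is `C[CH:1](C)[C:6]1([Se@@:5](C)=[O:7])CCC1>>C[C:1](C)=[C:6]1CCC1.C[Se:5][OH:7]`. As drawn, from left to right, this step is a selenoxide syn elimination. Two bonds break, H1-C1 and C6-Se5, and one forms, H1-O7, which places H1 on the oxygen. C1-C6 rises to a double bond, and Se5-O7 drops to a single bond. The hydrocarbon product `C[C:1](C)=[C:6]1CCC1` therefore has a new double bond between the ring carbon C6 and C1, which now bears only its two methyl groups besides. In the second product, `C[Se:5][OH:7]`, O7 bears the former H1 and Se5, and Se5 has no bond to carbon other than that to its methyl group. Both barriers are electronic energies in the gas phase, counted from the reactant at its lowest located minimum, on geometries from B3LYP-D3(BJ)/def2-SVP. 17.0 kcal/mol at B3LYP/def2-SVP, 18.6 kcal/mol at B3LYP-D3(BJ)/def2-SVP: this step's barrier moves by +1.6 kcal/mol between the two. Computed alike, 151 steps of its class show a median move of +0.8 kcal/mol; eight of ten moves range from +0.1 kcal/mol to +1.9 kcal/mol: this step lies inside that span. The allowance is larger than the size of the class's median move, +0.8 kcal/mol, and carries more weight; for a next step of this class computed alike, add the class's median to its barrier at B3LYP/def2-SVP and allow 1.1 kcal/mol either way for the barrier at B3LYP-D3(BJ)/def2-SVP: for eight of ten or more of the counted steps the allowance was enough. Before anything is added, this step's two barriers stand 1.6 kcal/mol apart; the sum with the median is 17.8 kcal/mol, 0.8 kcal/mol the distance left: within the allowance. This step does not belong to the 151 steps counted. This step's barrier is better taken from ωB97M-V/def2-TZVP, which on the same geometries gives 26.6 kcal/mol.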